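`CC(C)/[CH:8]=[S+:6]/[O-:1].C1CC1[CH:7]=[CH2:4]`

Two bonds have to be made, C8-C7 and O1-C4, in the reaction `CC(C)/[CH:8]=[S+:6]/[O-:1].C1CC1[CH:7]=[CH2:4]>>CC(C)[C@@H:8]1[S:6][O:1][CH2:4][C@H:7]1C1CC1`. The drawing loses no link between any two atoms. C8-S6 drops to a single bond, and C7-C4 drops to a single bond. C8 carries an isopropyl group and one hydrogen, S6 bears the formal positive charge, and O1 bears the formal negative charge. C7 carries the cyclopropyl group, and C4 is a methylene end. In `CC(C)[C@@H:8]1[S:6][O:1][CH2:4][C@H:7]1C1CC1` the atoms C8, S6, O1, C4 and C7 make up a five-membered ring, and both formal charges are gone. As drawn, from left to right, this step is a 1,3-dipolar cycloaddition of a sulfine (a thiocarbonyl oxide) to an alkene. The transition state here is the exo one, with the cyclopropyl group as the reference group.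

What the drawing leaves open is the path itself. How high is the transition state, and where on the path does it lie? Do C8-C7 and O1-C4 change together, or one after the other? How far have they got at the transition state? For those answers the calculation has to speak. Two conventions come in at this point. Unless something else is named, an energy here is an electronic energy at B3LYP-D3(BJ)/def2-SVP in the gas phase, and a barrier is counted from the complex of the two partners. Bond orders are Wiberg bond orders in the IAO basis.

Take the gaps between C8 and C7 and between O1 and C4 on the climb: how wide are they? 24% into the stretch of the path in which the bonds change, the electronic energy at B3LYP-D3(BJ)/def2-SVP in the gas phase stands at 14.8 kcal/mol above the complex of the two partners; C8-C7 is 2.52 Å long (bond order 0.12), O1-C4 is 2.37 Å long (0.13). Where on the stretch does the transition state actually lie? The transition state lies at 48% of the stretch of the path in which the bonds change. And what do C8-C7 and O1-C4 look like at that spot? 48% into the stretch of the path in which the bonds change, the electronic energy at B3LYP-D3(BJ)/def2-SVP in the gas phase stands at 19.6 kcal/mol above the complex of the two partners; C8-C7 is 2.26 Å long (bond order 0.37), O1-C4 is 2.11 Å long (0.36). How much does that climb cost? The calculation puts it at a barrier of 19.6 kcal/mol in electronic energy above the complex of the two partners at B3LYP-D3(BJ)/def2-SVP in the gas phase. A sceptic asks for a second opinion, and it comes as a barrier of 27.4 kcal/mol in electronic energy above the complex of the two partners at ωB97M-V/def2-TZVP//B3LYP-D3(BJ)/def2-SVP in the gas phase.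

Do C8-C7 and O1-C4 change together, or one after the other? Along the path C8-C7 and O1-C4 change together. Are they equally far along at the transition state, or is one of them ahead? C8-C7 and O1-C4 are about equally far along at the transition state. And how far have they come, measured by bond order? The two forming bonds have made 37% of their change in bond order at the transition state, on average: by that measure (under 40% early, over 60% late) it is early; where it lies on the way, in per cent of the stretch, is another measure.

Now past the transition state: what remains of the gaps at C8-C7 and O1-C4? 98% into the stretch of the path in which the bonds change, the electronic energy at B3LYP-D3(BJ)/def2-SVP in the gas phase stands at 19.7 kcal/mol below the complex of the two partners; C8-C7 is 1.73 Å long (bond order 0.92), O1-C4 is 1.54 Å long (0.92). At 98% of that stretch the path is not yet at its end: the energy there lies 16.1 kcal/mol above the minimum at the product end of the path. The path as a whole has a reaction energy in electronic energy between the minima at the two ends of the path at B3LYP-D3(BJ)/def2-SVP in the gas phase that comes to -35.8 kcal/mol. The def2-SVP basis is too small for the bonds of oxidised sulfur. This step's reaction energy is better taken from ωB97M-V/def2-TZVP, which on the same geometries gives -30.6 kcal/mol.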